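`CC(=O)/[CH:5]=[N+:7](/C)[O-:6].CS(=O)(=O)/[CH:2]=[CH:4]/C`

We begin with the ring of five atoms in which the bonds change, C5, N7, O6, C4 and C2, in the step as drawn: `CC(=O)/[CH:5]=[N+:7](/C)[O-:6].CS(=O)(=O)/[CH:2]=[CH:4]/C>>CC(=O)[C@@H:5]1[N:7](C)[O:6][C@@H:4](C)[C@@H:2]1S(C)(=O)=O`. As drawn, from left to right, this step is a 1,3-dipolar cycloaddition of a nitrone to an alkene. Let us read the drawing slowly. C5 carries a carbonyl group, C2 the methylsulfonyl group, C4 a methyl group, and N7 another methyl group. C5-C2 forms and O6-C4 forms. C5-N7 drops to a single bond and C2-C4 drops to a single bond. The saddle point on the board is exo, with the methylsulfonyl group as reference, and s-trans at the carbonyl group on C5.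

There is one saddle point here, and we want to ask what number belongs to it. How high is the pass? Does the figure move when we change the kind of energy, and how far? What happens to it when we keep the structures and change the level?

We need our terms on the board: the level is ωB97M-V/def2-TZVP//B3LYP-D3(BJ)/def2-SVP in the gas phase, the energies are given in electronic energy and a barrier is counted from the separated molecules, unless something else is named. For the bare pass, the calculation arrives at a barrier that comes to 13.4 kcal/mol in electronic energy above the separated molecules at ωB97M-V/def2-TZVP//B3LYP-D3(BJ)/def2-SVP in the gas phase.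

Now we walk through the kinds of energy, one at a time. Zero-point energy comes next, and with it we write a barrier that comes to 14.9 kcal/mol in electronic energy with zero-point energy above the separated molecules at ωB97M-V/def2-TZVP//B3LYP-D3(BJ)/def2-SVP in the gas phase. Enthalpy is our next stop, at a barrier that comes to 14.2 kcal/mol in enthalpy above the separated molecules at ωB97M-V/def2-TZVP//B3LYP-D3(BJ)/def2-SVP in the gas phase. Free energy puts on the board a barrier that comes to 29.4 kcal/mol in free energy (harmonic, 1 atm) above the separated molecules at ωB97M-V/def2-TZVP//B3LYP-D3(BJ)/def2-SVP in the gas phase. Changing the standard state, we write a barrier that comes to 27.5 kcal/mol in free energy (harmonic, 1 M) above the separated molecules at ωB97M-V/def2-TZVP//B3LYP-D3(BJ)/def2-SVP in the gas phase.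

The treatment of low modes after Grimme gives each vibration an entropy between that of a harmonic oscillator and that of a free rotor, closer to the rotor the softer the vibration, while zero-point energy and enthalpy stay harmonic. With that treatment we note a barrier that comes to 29.6 kcal/mol in free energy (low modes after Grimme, 1 atm) above the separated molecules at ωB97M-V/def2-TZVP//B3LYP-D3(BJ)/def2-SVP in the gas phase. Its counterpart for the other standard state is a barrier that comes to 27.7 kcal/mol in free energy (low modes after Grimme, 1 M) above the separated molecules at ωB97M-V/def2-TZVP//B3LYP-D3(BJ)/def2-SVP in the gas phase.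

Next we leave the structures exactly as they are and change only the level. Side by side, the barrier in electronic energy above the separated molecules in the gas phase, always with the saddle point and the minima on both sides as optimised at B3LYP-D3(BJ)/def2-SVP, comes to 5.3 kcal/mol at B3LYP-D3(BJ)/def2-SVP, 13.6 kcal/mol at B3LYP-D3(BJ)/def2-TZVP, 12.6 kcal/mol at PBE0-D3(BJ)/def2-TZVP, 13.4 kcal/mol at ωB97X-D/6-311+G(d,p) and 13.4 kcal/mol at ωB97M-V/def2-TZVP. Each of these can also be set against the level of the geometries. For the first, going from B3LYP-D3(BJ)/def2-SVP to B3LYP-D3(BJ)/def2-TZVP//B3LYP-D3(BJ)/def2-SVP, in electronic energy in the gas phase, raises the barrier, counted from the separated molecules, by 8.3 kcal/mol. For the second, going from B3LYP-D3(BJ)/def2-SVP to PBE0-D3(BJ)/def2-TZVP//B3LYP-D3(BJ)/def2-SVP, in electronic energy in the gas phase, raises the barrier, counted from the separated molecules, by 7.3 kcal/mol. For the third, going from B3LYP-D3(BJ)/def2-SVP to ωB97X-D/6-311+G(d,p)//B3LYP-D3(BJ)/def2-SVP, in electronic energy in the gas phase, raises the barrier, counted from the separated molecules, by 8.1 kcal/mol.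

Last we turn to the solvent models. The barrier, counted from the separated molecules, rises by 3.6 kcal/mol on the way from the gas phase into a conductor-like polarizable continuum model of acetonitrile, at B3LYP-D3(BJ)/def2-SVP, in electronic energy. With the second model of that solvent, the barrier, counted from the separated molecules, rises by 3.4 kcal/mol on the way from the gas phase into the SMD (solvation model based on density) continuum model of acetonitrile, at B3LYP-D3(BJ)/def2-SVP, in electronic energy. For the other solvent, the barrier, counted from the separated molecules, rises by 2.1 kcal/mol on the way from the gas phase into a conductor-like polarizable continuum model of toluene, at B3LYP-D3(BJ)/def2-SVP, in electronic energy. Its second model completes the row: the barrier, counted from the separated molecules, rises by 3.0 kcal/mol on the way from the gas phase into the SMD (solvation model based on density) continuum model of toluene, at B3LYP-D3(BJ)/def2-SVP, in electronic energy.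

Where does the step lead? The step shows a reaction energy of -21.1 kcal/mol in electronic energy between the minima at the two ends of the path at B3LYP-D3(BJ)/def2-SVP in the gas phase. The step has a reaction energy of -26.7 kcal/mol in electronic energy between the minima at the two ends of the path at ωB97M-V/def2-TZVP//B3LYP-D3(BJ)/def2-SVP in the gas phase.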